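The forecaster thought of ring closure the moment it saw the two structures. Let us draw them side by side on the board: partner A is `C/[CH:9]=[CH:1]/[CH:3]=[CH:2]/OC(C)=O`, which bears C1, C2, C3 and C9, and partner B is `[CH2:7]=[CH:4]C(=O)C(F)(F)F`, which bears C4 and C7. As drawn, the acetoxy group sits on C2 and a methyl group on C9, and the chain runs from C2 through C3 and C1 to C9. On the other molecule C4 carries the trifluoromethyl ketone, and C7 is the methylene end. The whole labelled step is `CC(=O)O/[CH:2]=[CH:3]/[CH:1]=[CH:9]/C.O=C(C(F)(F)F)[CH:4]=[CH2:7]>>CC(=O)O[C@@H:2]1[CH:3]=[CH:1][C@H:9](C)[CH2:7][C@H:4]1C(=O)C(F)(F)F`. Two new bonds, C9-C7 and C2-C4, close a six-membered ring in the product, and nothing is broken.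

Now the reasoning from the structures alone. The forecaster reasoned that both substituents on the four-carbon chain push electron density into it. It reasoned that the oxygen on C2 would place the largest weight of the filled frontier orbital on C9. The forecaster judged the trifluoromethyl ketone to be strongly withdrawing, and it expected the largest weight of the empty orbital on C7. The pairing of C9 with C7 should then be the dominant one, and C2-C4 was expected to trail. The forecaster argued that such a polarized pairing should keep the barrier down, and it thought that the exo approach and the substitution at both chain ends would add something to it. The forecaster concluded that strong charge transfer with one leading bond should put the transition state early on the path.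

We turn to the calculation, geometry before anything else. The reacting atoms form a ring of six atoms at the saddle point, exo and with the ketone carbonyl group s-cis to the C4-C7 double bond, and the vibrational analysis there shows a single imaginary frequency of 405i cm-1. In the optimised structure we find C9-C7 at 2.04 Å at the transition state. The forecast of 2.05 Å for C9-C7 was 0.01 Å too long, which counts as a hit. Across the ring, the same structure has C2-C4 at 2.61 Å. For this second contact, the forecast of 2.60 Å for C2-C4 was 0.01 Å too short, which counts as a hit. For reference, when the path has run its course we arrive at C9-C7 at 1.53 Å at the product end of the path and C2-C4 at 1.56 Å.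

How far along are the bonds themselves? A word on definitions: by bond order is meant the Wiberg bond order in the IAO basis, by charge the IAO charge, at B3LYP-D3(BJ)/def2-SVP. At the saddle point C9-C7 stands at 46% of its change in bond order at the transition state, while C2-C4 stands at 19% of its change in bond order. In the computed average, on average the two forming bonds stand at 33% of their change in bond order. On where the saddle point sits, the blind forecast that the transition state would be early holds: the transition state is early.

We can also ask how the electrons move between the two molecules. The orbital energies say that the gap from the HOMO of partner A to the LUMO of partner B at B3LYP-D3(BJ)/def2-SVP, 3.4 eV, is smaller than the gap from the HOMO of partner B to the LUMO of partner A at B3LYP-D3(BJ)/def2-SVP, 7.0 eV. In the charge analysis, partner A has given up 0.22 e of charge at the transition state.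

What does it cost to bring the two into shape? Here we need our convention: energies are given in electronic energy at ωB97M-V/def2-TZVP//B3LYP-D3(BJ)/def2-SVP in the gas phase, unless something else is named, and a barrier is counted from the separated molecules. Splitting the saddle point into its two fragments, the electronic distortion energy of partner A at B3LYP-D3(BJ)/def2-SVP in the gas phase, 21.2 kcal/mol, is larger than that of partner B, 10.9 kcal/mol. Against that stands an electronic interaction energy of -26.8 kcal/mol between the two distorted partners at the transition state at B3LYP-D3(BJ)/def2-SVP in the gas phase.

Does a surrounding medium change the climb? With the continuum model, going from the gas phase to the SMD (solvation model based on density) continuum model of acetonitrile at B3LYP-D3(BJ)/def2-SVP, in electronic energy, moves the barrier, counted from the separated molecules, by 0.5 kcal/mol, which counts as about the same.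

The product side comes next: the ring closure has a reaction energy in electronic energy between the separate, relaxed molecules of the two sides at ωB97M-V/def2-TZVP//B3LYP-D3(BJ)/def2-SVP in the gas phase that comes to -45.5 kcal/mol.

How high is the barrier, then? It depends on the method we pick, so we write the whole series on the board: keeping the structures of the saddle point and of the minima on both sides as B3LYP-D3(BJ)/def2-SVP gave them, the barrier in electronic energy above the separated molecules in the gas phase is 5.2 kcal/mol at B3LYP-D3(BJ)/def2-SVP, 17.6 kcal/mol at B3LYP/6-31G(d), 11.0 kcal/mol at B3LYP-D3(BJ)/def2-TZVP, 12.7 kcal/mol at ωB97X-D/6-311+G(d,p) and 14.0 kcal/mol at ωB97M-V/def2-TZVP. The blind forecast of 13.0 kcal/mol for the barrier in electronic energy above the separated molecules at ωB97M-V/def2-TZVP//B3LYP-D3(BJ)/def2-SVP in the gas phase was 1.0 kcal/mol too low, which counts as a hit.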